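`C[Si](C)(C)c1cc[c:3](-[c:2]2[n:1][o:4][c:8](=O)[o:9]2)o1`

C3-N1 has to form, and C3-C2, N1-O4 and C8-O9 have to break, in `C[Si](C)(C)c1cc[c:3](-[c:2]2[n:1][o:4][c:8](=O)[o:9]2)o1>>C[Si](C)(C)c1cc[c:3]([N:1]=[C:2]=[O:9])o1.O=[C:8]=[O:4]`. On the left, C3 is a carbon of a furan ring, and a trimethylsilyl group stands on the other carbon next to the ring oxygen. C3 is bonded to C2, and C2 belongs to a five-membered ring of C2, N1, O4, C8 and O9. C8 also carries a carbonyl oxygen. On the right, C3 carries N1, and the chain runs on through C2 to O9. C8 and O4 leave as carbon dioxide. So the furan carbon exchanges its partner, C2 for N1. C2-O9 rises to a double bond, and O4-C8 rises to a double bond. The step drawn here, read from left to right, is a loss of carbon dioxide from a dioxazolone to an isocyanate (the Lossen type).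

Where do the structures of this step come from? The saddle point and the minima on both sides were optimised at B3LYP-D3(BJ)/def2-SVP, and every other level named here is a single point on those structures. Two questions are open. How high does the saddle point stand above the reactant, and how far does that number differ from level to level?

What follows is electronic energy at B3LYP-D3(BJ)/def2-SVP in the gas phase wherever nothing else is named, with each barrier counted from the reactant at its lowest located minimum. For the climb to the saddle point, the calculation gives a barrier of 40.0 kcal/mol in electronic energy above the reactant at its lowest located minimum at B3LYP-D3(BJ)/def2-SVP in the gas phase. The step as a whole carries a -42.8 kcal/mol reaction energy in electronic energy between the separate, relaxed molecules of the two sides at B3LYP-D3(BJ)/def2-SVP in the gas phase.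

What does the dispersion term contribute? The single point for that question yields a barrier of 40.2 kcal/mol in electronic energy above the reactant at its lowest located minimum at B3LYP/def2-SVP//B3LYP-D3(BJ)/def2-SVP in the gas phase, alongside a -46.1 kcal/mol reaction energy in electronic energy between the separate, relaxed molecules of the two sides at B3LYP/def2-SVP//B3LYP-D3(BJ)/def2-SVP in the gas phase. At B3LYP-D3(BJ)/def2-SVP, in electronic energy, the D3(BJ) dispersion term moves the barrier, counted from the reactant at its lowest located minimum, by 0.2 kcal/mol, which counts as about the same.

What does a change of basis set do? Here the computed values are a barrier of 36.1 kcal/mol in electronic energy above the reactant at its lowest located minimum at B3LYP-D3(BJ)/def2-TZVP//B3LYP-D3(BJ)/def2-SVP in the gas phase and a -46.1 kcal/mol reaction energy in electronic energy between the separate, relaxed molecules of the two sides at B3LYP-D3(BJ)/def2-TZVP//B3LYP-D3(BJ)/def2-SVP in the gas phase. In electronic energy in the gas phase, the change from B3LYP-D3(BJ)/def2-SVP to B3LYP-D3(BJ)/def2-TZVP//B3LYP-D3(BJ)/def2-SVP lowers the barrier, counted from the reactant at its lowest located minimum, by 3.9 kcal/mol.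

That leaves the other functionals, and three levels remain to be read, one after another. The first of them comes out with a barrier of 45.6 kcal/mol in electronic energy above the reactant at its lowest located minimum at M06-2X/6-311+G(d,p)//B3LYP-D3(BJ)/def2-SVP in the gas phase, alongside a -43.6 kcal/mol reaction energy in electronic energy between the separate, relaxed molecules of the two sides at M06-2X/6-311+G(d,p)//B3LYP-D3(BJ)/def2-SVP in the gas phase. In electronic energy in the gas phase, the change from B3LYP-D3(BJ)/def2-SVP to M06-2X/6-311+G(d,p)//B3LYP-D3(BJ)/def2-SVP raises the barrier, counted from the reactant at its lowest located minimum, by 5.6 kcal/mol.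

The second single point stands at a barrier of 44.5 kcal/mol in electronic energy above the reactant at its lowest located minimum at PBE0-D3(BJ)/def2-TZVP//B3LYP-D3(BJ)/def2-SVP in the gas phase, alongside a -38.3 kcal/mol reaction energy in electronic energy between the separate, relaxed molecules of the two sides at PBE0-D3(BJ)/def2-TZVP//B3LYP-D3(BJ)/def2-SVP in the gas phase. In electronic energy in the gas phase, the change from B3LYP-D3(BJ)/def2-SVP to PBE0-D3(BJ)/def2-TZVP//B3LYP-D3(BJ)/def2-SVP raises the barrier, counted from the reactant at its lowest located minimum, by 4.5 kcal/mol.

The third closes the series with a barrier of 44.5 kcal/mol in electronic energy above the reactant at its lowest located minimum at ωB97X-D/def2-TZVP//B3LYP-D3(BJ)/def2-SVP in the gas phase, alongside a -44.1 kcal/mol reaction energy in electronic energy between the separate, relaxed molecules of the two sides at ωB97X-D/def2-TZVP//B3LYP-D3(BJ)/def2-SVP in the gas phase. In electronic energy in the gas phase, the change from B3LYP-D3(BJ)/def2-SVP to ωB97X-D/def2-TZVP//B3LYP-D3(BJ)/def2-SVP raises the barrier, counted from the reactant at its lowest located minimum, by 4.5 kcal/mol.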